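What does it take for these two molecules to join, as drawn in `O=c1o[cH:8][cH:6][cH:3][c:2]1F.COc1ccc([C:7]#[CH:1])cc1>>COc1ccc([C:7]2=[CH:1][C@H:8]3OC(=O)[C@:2]2(F)[CH:3]=[CH:6]3)cc1`, and what does the transition state look like?

Let us go slowly, and begin where somebody would begin who has only the drawing and no computer. At first sight the forecaster pictured the pyrone ring as the four-carbon part of the reaction and the alkyne as the two-carbon part. As drawn, from left to right, this step is a Diels-Alder reaction of a 2-pyrone with an alkyne. To keep the names straight, partner A is `O=c1o[cH:8][cH:6][cH:3][c:2]1F`, which bears C2, C3, C6 and C8, and partner B is `[CH:1]#[C:7]c1ccc(OC)cc1`, which bears C1 and C7.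

Now read the drawing with me. In partner A, C2 carries the fluorine and is bonded to the carbonyl carbon of the lactone. C8 carries a hydrogen and is bonded to the ring oxygen. C3 and C6 lie between those two ends, each with a hydrogen of its own. In partner B, C1 is the terminal alkyne carbon, and C7 carries the benzene ring with its methoxy group in the para position. Two bonds form, C2-C7 and C8-C1. The ring oxygen and the carbonyl carbon then bridge C8 and C2 in the product. C3-C6 rises to a double bond, C2-C3 and C6-C8 each drop to a single bond, and the triple bond C7-C1 becomes a double bond.

Back to the forecaster, who had to go on from this drawing alone. The forecaster reasoned that the lactone carbonyl and the fluorine would make the pyrone poor in electrons. The forecaster reasoned that the methoxyphenyl group would make the alkyne rich in electrons. It thought that electron density would flow from the alkyne toward the pyrone. The forecaster judged that C1 would be the more nucleophilic end of the alkyne and that C8 would be the more electrophilic end of the pyrone. The forecaster expected C8-C1 to be short at the transition state and C2-C7 to be long. The forecaster reasoned that an alkyne would be a poorer partner than an alkene because its linear arrangement would have to bend. It reasoned that the pyrone would give up its delocalization on closing. The forecaster expected both costs to weigh on the barrier. The forecaster concluded that the transition state would be central, with one bond short and the other long.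

Now to the calculation, one question at a time. Start with the distances at the saddle point. The optimised structure has a C2-C7 distance of 2.65 Å at the transition state. The forecast of 2.50 Å for C2-C7 came out 0.15 Å too short, which counts as a hit. Its counterpart is a C8-C1 distance of 1.97 Å. The forecast of 2.15 Å for C8-C1 came out 0.18 Å too long. The yardsticks for these two are a C2-C7 distance of 1.54 Å at the product end of the path and a C8-C1 distance of 1.52 Å.

Distances alone leave open how far each bond has come, and for that question we need bond orders. Here charges are IAO charges and bond orders are Wiberg bond orders in the IAO basis, at B3LYP-D3(BJ)/def2-SVP. The saddle point has C2-C7 with a bond order of 0.15 at the transition state and C8-C1 with a bond order of 0.48. Along the ring of partner A we find C3-C6 with a bond order of 1.43, C2-C3 with a bond order of 1.42 and C6-C8 with a bond order of 1.30. The alkyne of partner B has C7-C1 with a bond order of 2.36. Put as progress, C2-C7 stands at 16% of its change in bond order, and C8-C1 stands at 48% of its change in bond order. The two forming bonds have made 32% of their change in bond order on average. The blind forecast that the transition state would be central does not hold: this is an early transition state.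

That leaves the energies, the part of your question about height. Unless something else is named, an energy here is an electronic energy at ωB97M-V/def2-TZVP on geometries from B3LYP-D3(BJ)/def2-SVP in the gas phase, and a barrier is counted from the complex of the two partners. For the step as a whole, the calculation arrives at a reaction energy in electronic energy between the minima at the two ends of the path at ωB97M-V/def2-TZVP//B3LYP-D3(BJ)/def2-SVP in the gas phase that comes to -33.2 kcal/mol. Now the climb itself. With the saddle point and the minima on both sides kept as optimised at B3LYP-D3(BJ)/def2-SVP, the barrier in electronic energy above the complex of the two partners in the gas phase comes to 22.1 kcal/mol at B3LYP-D3(BJ)/def2-SVP, 24.3 kcal/mol at M06-2X/6-31G(d), 27.2 kcal/mol at ωB97X-D/6-311+G(d,p), 26.1 kcal/mol at ωB97X-D/def2-SVP and 26.9 kcal/mol at ωB97M-V/def2-TZVP. The blind forecast of 27.0 kcal/mol for the barrier in electronic energy above the complex of the two partners at ωB97M-V/def2-TZVP//B3LYP-D3(BJ)/def2-SVP in the gas phase came out 0.1 kcal/mol too high, which counts as a hit.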